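Bonds to sort out in `C[C@H:5]1[CH2:3][C:2](=O)[O:6]1>>C[CH:5]=[O:6].O=[C:2]=[CH2:3]`: C3-C5 and O6-C2 have to break, and no bond forms between atoms that start apart. The step drawn here, read from left to right, is a [2+2] cycloreversion of a beta-lactone to a ketene and a carbonyl compound.

Now the reactant, for my own later reference. `C[C@H:5]1[CH2:3][C:2](=O)[O:6]1` is a single ring of four atoms, running C2, C3, C5, O6 and back to C2. C2 is the carbonyl carbon: it carries an oxygen outside the ring by a double bond, and its ring neighbours are C3 and O6. C3 is a methylene carbon with two hydrogens, bonded to C2 and C5. C5 carries a methyl group and one hydrogen beside its ring bonds to C3 and O6, and it is the one stereocentre in the drawing. O6 is the ring oxygen, bonded to C2 and C5. Nothing in the drawing has a formal charge, on either side of the arrow.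

The two bonds that break lie opposite each other in the ring. Each one joins an atom of the ketene-to-be to an atom of the carbonyl compound-to-be: C3-C5 on one side, O6-C2 on the other. The remaining two ring bonds stay as connections and change their order.

The ring is gone on the right-hand side. In `[CH2:3]=[C:2]=O`, the ketene, C3-C2 rises to a double bond, which leaves C2 with two double bonds and C3 with its two hydrogens. In `C[CH:5]=[O:6]`, acetaldehyde, C5-O6 rises to a double bond, and C5, still bearing its methyl group and hydrogen, is no longer a stereocentre.

Counted from the reactant at its lowest located minimum: electronic energies, gas phase, geometries from B3LYP-D3(BJ)/def2-SVP throughout. -3.2 kcal/mol: by so much this step's barrier moves from B3LYP-D3(BJ)/def2-SVP, 52.9 kcal/mol, to B3LYP-D3(BJ)/def2-TZVP, 49.7 kcal/mol. Its class, 161 steps computed alike, has a median of -2.7 kcal/mol for that change, with eight of ten from -3.6 kcal/mol to -2.3 kcal/mol: this step lies inside that span. The barrier at B3LYP-D3(BJ)/def2-SVP with the class's median added came within 0.9 kcal/mol of the barrier at B3LYP-D3(BJ)/def2-TZVP in eight of ten or more of these steps: allow for as much on a next step of the class. Tried on this step: 50.2 kcal/mol expected, 49.7 kcal/mol found at B3LYP-D3(BJ)/def2-TZVP: off by 0.5 kcal/mol, inside the allowance. On the same geometries the more reliable ωB97M-V/def2-TZVP gives this step a barrier of 56.8 kcal/mol.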